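Let us put the first reaction on the board: `CC[N+:7](=[CH2:6])[O-:9].CO/[CH:3]=[CH:2]/C>>CC[N:7]1[CH2:6][C@@H:2](C)[C@H:3](OC)[O:9]1`. On the left stands the nitrone `[CH2:6]=[N+:7]([O-:9])CC`, with an ethyl group on N7, a bare methylene end at C6 and the oxygen O9 on N7 as well. Its partner `C/[CH:2]=[CH:3]/OC` carries a methyl group on C2 and a methoxy group on C3. Now we change one group: in `CC[N+:7](=[CH2:6])[O-:9].C/[CH:2]=[CH:3]/C>>CC[N:7]1[CH2:6][C@@H:2](C)[C@H:3](C)[O:9]1` the partner `C/[CH:2]=[CH:3]/C` has a methyl group on C3 as well, and the nitrone stays as it was. The group we change sits right on C3, an atom that gains a bond. In each reaction two bonds form, C6-C2 and O9-C3, and the product is a ring of five atoms.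

The forecaster reasoned that a methoxy group on C3 would concentrate electron density on the remote carbon C2. The forecaster judged C6 to be the electrophilic end of the dipole and expected it to meet that density at C2. The forecaster argued that a methyl group would donate only weakly and offer no such polarization. The forecaster expected the methoxy member to have the lower barrier and guessed a size for the gap.

The level is ωB97M-V/def2-TZVP//B3LYP-D3(BJ)/def2-SVP in the gas phase, the energies are given in electronic energy and a barrier is counted from the separated molecules, unless something else is named. Where a member can go endo or exo, its exo transition state is the one taken; the endo paths are not compared here. Endo and exo go by the alkene's methyl group here, and not by the group that is varied. The blind forecast that the methoxy member would have the lower barrier holds: the barrier in electronic energy above the separated molecules at ωB97M-V/def2-TZVP//B3LYP-D3(BJ)/def2-SVP in the gas phase for the methoxy member, 14.4 kcal/mol, is lower than that for the methyl member, 16.6 kcal/mol. On the size of that gap, the blind forecast of 2.5 kcal/mol for the gap by which the methoxy member would lie below the other, both barriers taken in electronic energy above the separated molecules at ωB97M-V/def2-TZVP//B3LYP-D3(BJ)/def2-SVP in the gas phase, came out 0.3 kcal/mol too large, which counts as a hit. From the methyl member to the methoxy member, the barrier in electronic energy above the separated molecules at ωB97M-V/def2-TZVP//B3LYP-D3(BJ)/def2-SVP in the gas phase of the methoxy member lies 2.2 kcal/mol below that of the methyl member.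

Now we turn to the two transition states and take the forming bonds one at a time. The bond orders are of Wiberg's kind, in the IAO basis, at B3LYP-D3(BJ)/def2-SVP. The bond on the changed carbon is O9-C3, and the other forming bond is C6-C2. The two members are about the same in the mean share of their change in bond order that the two forming bonds have made, the share of its change in bond order that C6-C2 has made and the share of its change in bond order that O9-C3 has made, all at the transition state. Where do the two members stand on the path? The transition state is early in both members. How evenly do the two forming bonds change? The synchronicity at the transition state of the methoxy member, 0.84, is smaller than that at the transition state of the methyl member, 0.93. Where does the step end? The reaction energy in electronic energy between the separate, relaxed molecules of the two sides at ωB97M-V/def2-TZVP//B3LYP-D3(BJ)/def2-SVP in the gas phase for the methoxy member, -39.3 kcal/mol, is lower than that for the methyl member, -35.7 kcal/mol. Back at the barriers, the barrier in electronic energy above the separated molecules at B3LYP-D3(BJ)/def2-SVP in the gas phase for the methoxy member, 7.9 kcal/mol, is lower than that for the methyl member, 11.3 kcal/mol.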